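The step is drawn as `Nc1nc([O-])c2cc([S@+:4](c3ccc4ccccc4c3)[O-:8])ccc2n1.C[CH2:9][Br:3]>>C[CH2:9][O:8][S@@+:4](c1ccc2ccccc2c1)c1ccc2nc(N)nc([O-])c2c1.[Br-:3]`. In the substrate, O8 carries a formal negative charge and sits on S4, which carries a formal positive charge. S4 also bears a naphthyl group and a fused two-ring heterocycle, and that heterocycle holds an amino group and a second anionic oxygen. In the bromoethane, C9 is a methylene carbon that bears Br3 and a methyl group. The new bond O8-C9 forms and C9-Br3 breaks, which leaves S4 with an ethoxy group in the product and Br3 as bromide. The change drawn is a halide displacement at carbon by an anion.

How high is the barrier of this step, and does one number describe it? Which kind of energy is quoted, and from where is it counted? A neural network potential named OrbMol v2 produced energies and geometries. Barriers start from the isolated molecules, in gas-phase electronic energy, save where noted. For this saddle point, the computation returns a barrier of 19.3 kcal/mol, in electronic energy, above the isolated molecules. The path started from one initial conformer.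

What happens when the kind of energy changes? In the treatment of low modes after Grimme, the entropy of each vibration lies between that of a harmonic oscillator and that of a free rotor, the softer the vibration the closer to the rotor, while zero-point energy and enthalpy stay harmonic. The barrier counted from the separated molecules grows by 11.8 kcal/mol when free energy (1 atm, 298 K, low modes treated after Grimme) takes the place of electronic energy. The same saddle point then stands at a barrier of 31.1 kcal/mol, in free energy, above the separate molecules.

From where is the count to begin? The two partners can also be taken as a bound pair, and this offers a second zero beside the separated molecules. This second count yields a barrier of 26.5 kcal/mol, in electronic energy, above the partners' complex. The electronic barrier is 7.2 kcal/mol higher from the two partners' complex than from the isolated molecules. In free energy, the second count yields a barrier of 26.3 kcal/mol, in free energy, above the complex of both partners. The potential was fitted to ωB97M-V/def2-TZVPD.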